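Which ring of atoms carries the bond changes here? You can read it off the reaction as drawn: `CO[C:8]([CH:5]=[CH2:7])=[CH2:6].C[C:2](c1ccccc1)=[S:3]>>CO[C:8]1=[CH:5][CH2:7][S:3][C@@:2](C)(c2ccccc2)[CH2:6]1`. The step drawn here, read from left to right, is a hetero-Diels-Alder reaction of a diene with a thiocarbonyl compound.

At the saddle point the reacting atoms form a ring of six: C6, C8, C5, C7, S3 and C2. The transition state is exo, with phenyl as the reference group. What are the two molecules? On the left you have a chain of four carbons, C6, C8, C5 and C7, with double bonds at C6-C8 and C5-C7. C6 and C7 are its methylene ends, C5 carries one hydrogen, and C8 carries a methoxy group. In the partner, C2 carries a methyl group and a phenyl group and is double-bonded to S3.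

Which bonds change? C6-C2 forms, from one methylene end of the diene to the thiocarbonyl carbon. C7-S3 forms, from the other methylene end to sulfur. C2-S3 drops to a single bond. C6-C8 drops to a single bond, and so does C5-C7. C8-C5, the single bond between the two double bonds of the diene, rises to a double bond.

What is new in the product? You now have a six-membered ring containing sulfur. C2 now bears four different substituents, methyl, phenyl, S3 and C6, and is drawn with one configuration.

The class here is one where two molecules meet at the saddle point; the barriers stand above the separated molecules, and B3LYP-D3(BJ)/def2-SVP, gas phase, supplied energies, geometries and harmonic frequencies. To the electronic barrier is added the change in zero-point energy, the energy that a molecule's vibrations keep even at absolute zero. A correction of +1.2 kcal/mol leads from this step's barrier of 7.3 kcal/mol in electronic energy to 8.5 kcal/mol with zero-point energy. The median of the corrections over 148 counted steps of this class is +1.4 kcal/mol; between +0.9 kcal/mol and +1.8 kcal/mol lie four of five; the step told here lies inside that range. Expect a further step's barrier with zero-point energy to be its electronic barrier plus 1.4 kcal/mol, with a margin of 0.5 kcal/mol, as in at least four of five counted steps of the class. Applied here the rule yields 8.7 kcal/mol, the calculation 8.5 kcal/mol; that leaves 0.2 kcal/mol, which is inside the margin.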